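I start with what is drawn. The 4-pyridyl member runs like this: `C[SiH:4](C)[C:3](c1ccncc1)=[O:6]>>C[SiH:4](C)[O:6][C:3]c1ccncc1`. The 1,3-dioxolan-2-yl member runs like this: `C[SiH:4](C)[C:3](C1OCCO1)=[O:6]>>C[SiH:4](C)[O:6][C:3]C1OCCO1`. I read the left sides. Si4 bears two methyl groups and one hydrogen, and it is bonded to C3. C3 is the carbonyl carbon, with O6 as its oxygen. I read the right sides. Si4 now stands on O6.

That fixes the bonds for me. Si4-O6 forms. Si4-C3 breaks. C3-O6 drops to a single bond.

Now the one change. The varied group sits directly on C3, an atom that gives up its bond to silicon. The 4-pyridyl group is a six-membered ring with one nitrogen, joined through the carbon opposite that nitrogen. The 1,3-dioxolan-2-yl group is a five-membered ring with two oxygens, joined through the saturated carbon between them. Everything else is identical.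

What could such a group do to the shift? The forecaster reasoned that C3 would become electron-deficient and partly carbene-like at the transition state. It argued that any group stabilizing such a centre should bring the barrier down. The pyridyl pi system should overlap with the developing empty orbital on C3. The forecaster expected the oxygen lone pair to push and the electron-poor ring to pull in cooperation. The saturated acetal carbon would offer no such conjugation, and its two oxygens should withdraw inductively. The forecaster concluded that the 4-pyridyl member would have the lower barrier. It also guessed a size for the gap between the two.

Now the energies. What follows is electronic energy at ωB97M-V/def2-TZVP on geometries from B3LYP-D3(BJ)/def2-SVP in the gas phase wherever nothing else is named, with each barrier counted from the reactant at its lowest located minimum. The blind forecast that the 4-pyridyl member would have the lower barrier holds: the barrier in electronic energy above the reactant at its lowest located minimum at ωB97M-V/def2-TZVP//B3LYP-D3(BJ)/def2-SVP in the gas phase for the 4-pyridyl member, 30.4 kcal/mol, is lower than that for the 1,3-dioxolan-2-yl member, 33.2 kcal/mol. For the difference between the two members, the barrier in electronic energy above the reactant at its lowest located minimum at ωB97M-V/def2-TZVP//B3LYP-D3(BJ)/def2-SVP in the gas phase of the 1,3-dioxolan-2-yl member lies 2.8 kcal/mol above that of the 4-pyridyl member. The blind forecast of 4.0 kcal/mol for the gap by which the 4-pyridyl member would lie below the other, both barriers taken in electronic energy above the reactant at its lowest located minimum at ωB97M-V/def2-TZVP//B3LYP-D3(BJ)/def2-SVP in the gas phase, came out 1.2 kcal/mol too large, which counts as a hit.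

Next I look inside each transition state. The varied group stands on C3. The bond to ask about next is therefore Si4-C3, and then Si4-O6. I also want to know how far each has changed, and I need a definition for that. The bond orders are of Wiberg's kind, in the IAO basis, at B3LYP-D3(BJ)/def2-SVP. I compare the two saddle points directly. The two members are about the same in the Si4-O6 distance, the Si4-C3 distance, the mean share of their change in bond order that the two forming and breaking bonds have made and the synchronicity, all at the transition state. Then I place each one on its path: the transition state is central in both members.

Where does each step end? One member arrives at `C[SiH](C)O[C]c1ccncc1`, the other at `C[SiH](C)O[C]C1OCCO1`. I compare those end points with their reactants. The reaction energy in electronic energy between the separate, relaxed molecules of the two sides at ωB97M-V/def2-TZVP//B3LYP-D3(BJ)/def2-SVP in the gas phase for the 4-pyridyl member, 24.7 kcal/mol, is lower than that for the 1,3-dioxolan-2-yl member, 26.7 kcal/mol.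

One last pair of barriers remains for me to read. The barrier in electronic energy above the reactant at its lowest located minimum at B3LYP-D3(BJ)/def2-SVP in the gas phase for the 1,3-dioxolan-2-yl member, 40.7 kcal/mol, is higher than that for the 4-pyridyl member, 37.3 kcal/mol.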